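What has to change in `C[C:4]1=[C:2](Cl)[CH2:7][N:9]=[N:1][CH2:6]1>>C[C:4]([C:2](Cl)=[CH2:7])=[CH2:6].[N:9]#[N:1]`, and how high is the barrier for it?

Start with the bonds. C7-N9 and C6-N1 are the two that break, and they are the only two that vanish altogether. No new connection appears between atoms that were unbonded, so the remaining work is a change of bond order along atoms that stay linked. C7-C2 rises to a double bond and C4-C6 rises to a double bond. C2-C4 drops to a single bond. N1-N9 rises to a triple bond, in the same step.

Now look at the reactant, `C[C:4]1=[C:2](Cl)[CH2:7][N:9]=[N:1][CH2:6]1`, as drawn. It is a six-membered ring that holds one carbon-carbon double bond and one nitrogen-nitrogen double bond. Walk round it: C4 carries the methyl group and is double-bonded to C2, C2 carries the chlorine, C7 is a methylene group between C2 and N9, N9 is double-bonded to N1, and C6 is the methylene group between N1 and C4. Each nitrogen therefore holds on to the ring through one single bond to one methylene carbon. Cut those two single bonds and N1 and N9 leave as `N#N`, while the four carbons stay as an open chain running C7, C2, C4, C6. That chain is the diene `[CH2:6]=[C:4](C)[C:2](=[CH2:7])Cl`, with a double bond at each end and the single bond C2-C4 in the middle. Tally the bond lines among these six atoms: there are eight in the reactant and eight across the two products, so the bonds are reshuffled and the count stays at eight.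

The height of the barrier is the next question, and for that we turn to the calculation. Energies are electronic, at B3LYP-D3(BJ)/def2-SVP; the barrier is counted from the minimum at the reactant end of the path; each number in a solvent rests on single points at the gas-phase geometries and is set against the gas phase; 0.5 kcal/mol or less counts as about the same. For this break-up of the ring, the calculation finds a barrier of 11.5 kcal/mol in the gas phase. In acetonitrile the conductor-like model raises the barrier by 1.8 kcal/mol and SMD raises it by 2.7 kcal/mol. In toluene the conductor-like model raises the barrier by 1.0 kcal/mol and SMD raises it by 1.6 kcal/mol. C2 keeps its chlorine and C4 keeps its methyl group on both sides of the reaction. In the conductor-like model the barrier comes out 0.8 kcal/mol higher in acetonitrile than in toluene. Charges are IAO charges. The labelled atoms are the four ring carbons C2, C4, C6 and C7 and the two ring nitrogens N1 and N9 as drawn: C7-N9 and C6-N1 break, C7-C2 and C4-C6 rise to double bonds, N1-N9 rises to a triple bond, and C2-C4 drops to a single bond. At the transition state the labelled atoms bear about as much charge, signs aside, as at the reactant end of the path. Take 100 steps computed alike whose labelled atoms bear about as much charge, signs aside, at the transition state: acetonitrile in the conductor-like model lowers the barrier in 51 of them, leaves it about the same in 33 and raises it in 16; this step is among the 16 with the higher barrier; in SMD acetonitrile raises this step's barrier.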